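Start with what hangs on the reacting atoms in `C[S@@:5]([CH2:9][C:2](C1CCC1)=[CH2:7])=[O:4]>>C[S:5][O:4][CH2:7][C:2](C1CCC1)=[CH2:9]`. S5 carries a methyl group and O4, and it is bonded to the methylene carbon C9. C9 is joined to C2, and C2 carries the cyclobutyl group and a double bond out to the methylene end, C7. Sulfur therefore sits on an allyl unit with the cyclobutyl group on its central carbon.

As drawn, from left to right, this step is a [2,3]-sigmatropic rearrangement of an allylic sulfoxide or selenoxide (the Mislow-Evans type).

Going across the arrow, C7-O4 forms and C9-S5 breaks, while C2-C9 rises to a double bond and C7-C2 drops to a single bond. S5-O4 drops to a single bond too, and sulfur ends up bonded to O4 and the methyl group alone. The transition state is a ring of five atoms: S5, O4, C7, C2 and C9.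

A synthetic chemist asks two things here: how hard is the climb, and where does the step land? The forecaster reasoned that C7-O4 and C9-S5 would both be partial at the saddle point. It reasoned that the allyl unit would let O4 reach C7 easily. The forecaster expected the cyclobutyl group on C2 to push the barrier up slightly. The methyl group on sulfur would count for little. On the landing, the forecaster argued that the reactant should be the stabler isomer because its strong and polarized sulfur-oxygen bond would give way to a weaker single bond. The forecaster concluded that the step should end uphill even with a carbon-oxygen bond replacing a carbon-sulfur bond.

Now for the height of the climb, where every number needs its terms: energies are given in electronic energy at ωB97M-V/def2-TZVP//B3LYP-D3(BJ)/def2-SVP in the gas phase, unless something else is named, and a barrier is counted from the reactant at its lowest located minimum. The calculation gives a 29.6 kcal/mol barrier in electronic energy above the reactant at its lowest located minimum at ωB97M-V/def2-TZVP//B3LYP-D3(BJ)/def2-SVP in the gas phase. The blind forecast of 25.0 kcal/mol for the barrier in electronic energy above the reactant at its lowest located minimum at ωB97M-V/def2-TZVP//B3LYP-D3(BJ)/def2-SVP in the gas phase came out 4.6 kcal/mol too low.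

The count can also begin somewhere else. From that second starting point, the calculation has a 27.4 kcal/mol barrier in electronic energy above the minimum at the reactant end of the path at ωB97M-V/def2-TZVP//B3LYP-D3(BJ)/def2-SVP in the gas phase.

Next, keep the same structures and change only the method. Keeping the structures of the saddle point and of the minima on both sides as B3LYP-D3(BJ)/def2-SVP gave them, the barrier in electronic energy above the reactant at its lowest located minimum in the gas phase is 16.5 kcal/mol at B3LYP-D3(BJ)/def2-SVP, 24.2 kcal/mol at M06-2X/6-31G(d), 25.4 kcal/mol at ωB97X-D/6-311+G(d,p) and 29.6 kcal/mol at ωB97M-V/def2-TZVP. Two of those methods can also be set against the one that supplied the geometries. Set against B3LYP-D3(BJ)/def2-SVP, M06-2X/6-31G(d)//B3LYP-D3(BJ)/def2-SVP raises the barrier, counted from the reactant at its lowest located minimum, by 7.7 kcal/mol, both in electronic energy in the gas phase. Set against B3LYP-D3(BJ)/def2-SVP, ωB97X-D/6-311+G(d,p)//B3LYP-D3(BJ)/def2-SVP raises the barrier, counted from the reactant at its lowest located minimum, by 8.9 kcal/mol, both in electronic energy in the gas phase.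

That leaves the landing. The step comes out with a reaction energy of 3.7 kcal/mol in electronic energy between the separate, relaxed molecules of the two sides at ωB97M-V/def2-TZVP//B3LYP-D3(BJ)/def2-SVP in the gas phase. The blind forecast of 6.0 kcal/mol for the reaction energy in electronic energy between the separate, relaxed molecules of the two sides at ωB97M-V/def2-TZVP//B3LYP-D3(BJ)/def2-SVP in the gas phase came out 2.3 kcal/mol too high. The path has a reaction energy of 1.5 kcal/mol in electronic energy between the minima at the two ends of the path at ωB97M-V/def2-TZVP//B3LYP-D3(BJ)/def2-SVP in the gas phase. The same path has a reaction energy of -9.4 kcal/mol in electronic energy between the minima at the two ends of the path at B3LYP-D3(BJ)/def2-SVP in the gas phase.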